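How high is the barrier of this step, and which of its numbers should I quote?

Let us start with the drawing: `CC[N+:1](=[CH2:7])[O-:2].FC(F)[C:8]#[CH:4]>>CC[N:1]1[CH2:7][CH:4]=[C:8](C(F)F)[O:2]1`. C7 is a methylene end bonded to N1, and N1 also carries an ethyl group and O2. C4 is the alkyne carbon that bears a hydrogen, and its neighbour C8 bears the difluoromethyl group. Two bonds form, C7-C4 and O2-C8, and a ring of five atoms closes. C7-N1 drops to a single bond, and C4-C8 drops to a double bond.

The step drawn here, read from left to right, is a 1,3-dipolar cycloaddition of a nitrone to an alkyne.

The forecaster reasoned that the alkyne would have to bend from its linear shape and that the nitrone would give up its delocalization. The forecaster judged the difluoromethyl group a moderate acceptor that would lower the barrier only in part. The forecaster reasoned that two new sigma bonds would outweigh the lost alkyne pi bond and the lost delocalization of the nitrone.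

Now we need a convention for the numbers: what follows is electronic energy at ωB97M-V/def2-TZVP on geometries from B3LYP-D3(BJ)/def2-SVP in the gas phase, with each barrier counted from the separated molecules, wherever nothing else is named. The calculation finds a barrier of 8.7 kcal/mol above the separated molecules, in electronic energy at ωB97M-V/def2-TZVP//B3LYP-D3(BJ)/def2-SVP in the gas phase. The blind forecast of 13.0 kcal/mol for the barrier in electronic energy above the separated molecules at ωB97M-V/def2-TZVP//B3LYP-D3(BJ)/def2-SVP in the gas phase came out 4.3 kcal/mol too high.

That is one number for the saddle point, and the same saddle point has others. Counting zero-point vibrations, the step has a barrier of 10.0 kcal/mol above the separated molecules, in electronic energy with zero-point energy at ωB97M-V/def2-TZVP//B3LYP-D3(BJ)/def2-SVP in the gas phase. With enthalpy we reach a barrier of 9.4 kcal/mol above the separated molecules, in enthalpy at ωB97M-V/def2-TZVP//B3LYP-D3(BJ)/def2-SVP in the gas phase. Free energy opens with a barrier of 22.6 kcal/mol above the separated molecules, in free energy (harmonic, 1 atm) at ωB97M-V/def2-TZVP//B3LYP-D3(BJ)/def2-SVP in the gas phase.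

The treatment of low modes after Grimme places each vibration's entropy between that of a harmonic oscillator and that of a free rotor, the softer the vibration the closer to the rotor, while zero-point energy and enthalpy stay harmonic. That treatment leads to a barrier of 23.1 kcal/mol above the separated molecules, in free energy (low modes after Grimme, 1 atm) at ωB97M-V/def2-TZVP//B3LYP-D3(BJ)/def2-SVP in the gas phase.

The standard state is the last choice to make. Harmonic modes then give a barrier of 20.7 kcal/mol above the separated molecules, in free energy (harmonic, 1 M) at ωB97M-V/def2-TZVP//B3LYP-D3(BJ)/def2-SVP in the gas phase. The Grimme treatment gives a barrier of 21.2 kcal/mol above the separated molecules, in free energy (low modes after Grimme, 1 M) at ωB97M-V/def2-TZVP//B3LYP-D3(BJ)/def2-SVP in the gas phase.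

Where does the step lead? The path has a -46.9 kcal/mol reaction energy between the minima at the two ends of the path, in electronic energy at ωB97M-V/def2-TZVP//B3LYP-D3(BJ)/def2-SVP in the gas phase. The geometry level gives a -45.0 kcal/mol reaction energy between the minima at the two ends of the path, in electronic energy at B3LYP-D3(BJ)/def2-SVP in the gas phase. The step shows a -53.5 kcal/mol reaction energy between the separate, relaxed molecules of the two sides, in electronic energy at ωB97M-V/def2-TZVP//B3LYP-D3(BJ)/def2-SVP in the gas phase. The blind forecast of -42.0 kcal/mol for the reaction energy in electronic energy between the separate, relaxed molecules of the two sides at ωB97M-V/def2-TZVP//B3LYP-D3(BJ)/def2-SVP in the gas phase came out 11.5 kcal/mol too high.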